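The forecaster thought first of the two ring bonds to sulfur on seeing `COC(=O)[C:9]1=[C:5](c2cccc(Cl)c2)[CH2:8][S:2](=O)(=O)[CH2:1]1>>COC(=O)[C:9]([C:5](c1cccc(Cl)c1)=[CH2:8])=[CH2:1].O=[S:2]=O`. Ahead of any claim about that step, what does the drawing itself settle? The reactant is a five-membered ring. S2 carries two oxygens and is joined to the methylene ends C1 and C8. C1 is joined to C9, C8 is joined to C5, and C9 and C5 share the ring's double bond. C9 bears the ester group and C5 bears the chlorophenyl group. To reach the products, C8-S2 and C1-S2 break. C8-C5 and C9-C1 rise to double bonds, and C5-C9 drops to a single bond.

The step drawn here, read from left to right, is a cheletropic loss of sulfur dioxide from a 3-sulfolene to a diene.

So far this is bookkeeping. Three questions stay open: how high the barrier is, how far each bond to sulfur has stretched at the saddle point, and where along the path that saddle point stands. A drawing answers none of them. What can someone make of them with the structures alone?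

Take the height first. What could the two substituents do to it? The forecaster reasoned that the ester group and the chlorophenyl group would conjugate with the growing diene and ease the barrier relative to the parent ring. It also assumed that a gas-phase functional would tend to underestimate such a barrier slightly. The forecaster concluded that the barrier would sit a bit below that of the parent ring.

And the two bonds to sulfur, would they stretch alike? The forecaster argued that they should stay nearly symmetric at the saddle point. It expected C1-S2 to be a little longer than C8-S2, on the probably mistaken premise that the ester group should stabilise developing charge or radical character at C1 better than the chlorophenyl group could at C8; through the ring's double bond, the ester group would conjugate with a charge or radical at C8, and the chlorophenyl group with one at C1.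

Where, then, would the saddle point stand? The forecaster reasoned that both bonds would have to stretch considerably to free the diene. It concluded that the transition state would be central.

Each of these claims needs its own number. An energy needs a reference point. Barriers are counted from the minimum at the reactant end of the path; unless something else is named they are given in electronic energy, in the gas phase, at PBE0-D3(BJ)/def2-TZVP//B3LYP-D3(BJ)/def2-SVP. For this step the calculation arrives at a barrier in electronic energy above the minimum at the reactant end of the path at PBE0-D3(BJ)/def2-TZVP//B3LYP-D3(BJ)/def2-SVP in the gas phase that comes to 33.4 kcal/mol. The blind forecast of 31.0 kcal/mol for the barrier in electronic energy above the minimum at the reactant end of the path at PBE0-D3(BJ)/def2-TZVP//B3LYP-D3(BJ)/def2-SVP in the gas phase was 2.4 kcal/mol too low.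

Where do the products end up? The computed path closes with a reaction energy of 19.9 kcal/mol in electronic energy between the minima at the two ends of the path at PBE0-D3(BJ)/def2-TZVP//B3LYP-D3(BJ)/def2-SVP in the gas phase. Does anything lie between the two ends that one barrier would leave out? The path has a single stage.

Now the distances, and each needs its starting value to mean anything. The optimised reactant has a C8-S2 distance of 1.84 Å at the reactant end of the path, and the saddle point has a C8-S2 distance of 2.38 Å at the transition state. The forecast of 2.38 Å for C8-S2 was exactly right, which counts as a hit. The second bond to sulfur begins with a C1-S2 distance of 1.83 Å at the reactant end of the path and then stands at a C1-S2 distance of 2.28 Å at the transition state. The forecast of 2.45 Å for C1-S2 was 0.17 Å too long. C1-S2 at the transition state, 2.28 Å, is shorter than C8-S2, 2.38 Å.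

A distance still leaves open how much of a bond remains, and that takes a second measure. By bond order is meant the Wiberg bond order in the IAO basis, by charge the IAO charge, at B3LYP-D3(BJ)/def2-SVP. The two bonds to sulfur show a bond order of 0.31 for C8-S2 at the transition state and a bond order of 0.36 for C1-S2. What is happening meanwhile in the carbon frame? The same structure has a bond order of 1.40 for C8-C5, a bond order of 1.36 for C9-C1 and a bond order of 1.38 for C5-C9. And what of the atom that leaves? The computed values are a charge of 1.93 e on S2 at the reactant end of the path and a charge of 1.52 e on S2 at the transition state.

One question remains: how far along is the saddle point? C8-S2 has made 62% of its change in bond order, and C1-S2 has made 53% of its change in bond order. The two breaking bonds have made 57% of their change in bond order on average. Alongside these figures stands a synchronicity of 0.92 at the transition state. The blind forecast that the transition state would be central holds: the saddle point is central. For steps of this kind the more reliable ωB97M-V/def2-TZVP puts the reaction energy about 6 kcal/mol lower than PBE0-D3(BJ)/def2-TZVP does, which would make it about +14 kcal/mol for this step.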